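`C[C:4](=O)[O:2]/[CH:3]=[CH:8]\[CH:5]=[N:9]\C1CCCC1>>C[C:4](=O)[N:9](C1CCCC1)/[CH:5]=[CH:8]\[CH:3]=[O:2]`

`C[C:4](=O)[O:2]/[CH:3]=[CH:8]\[CH:5]=[N:9]\c1cccc(Cl)c1>>C[C:4](=O)[N:9](c1cccc(Cl)c1)/[CH:5]=[CH:8]\[CH:3]=[O:2]`

Read from left to right, both reactions drawn here are of one class: each is a 1,5-shift of an acyl group from oxygen to nitrogen.

What stays the same in both reactions is the open chain and the acetyl group on it. Each starting molecule is a chain running O2, C3, C8, C5, N9. O2 is bonded to the acetyl group through its carbonyl carbon C4, which also bears a methyl group and a carbonyl oxygen. C8-C3 is drawn as a double bond, C5-C8 as a single bond and N9-C5 as a double bond. So the molecule is an enol acetate at one end and an imine at the other.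

In the same step, N9-C4 forms and O2-C4 breaks, which moves the acetyl group from O2 to N9. Along the chain, C3-O2 rises to a double bond, C8-C3 drops to a single bond, C5-C8 rises to a double bond and N9-C5 drops to a single bond.

The one group that differs stands directly on N9, the atom that takes up the acetyl group, and it stays on N9 throughout. In the cyclopentyl member it is a saturated ring of five carbons, joined through one ring carbon. In the 3-chlorophenyl member it is a benzene ring, joined through one ring carbon, with a chlorine atom meta to that carbon.

Each product is an amide at one end and an aldehyde at the other: N9 bears the acetyl group, its original group and C5, and C3 is the aldehyde carbon.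

Gaps of 1.0 kcal/mol or less are left uncalled; the two barriers have one kind of zero: the reactant at its lowest located minimum; the level and the medium stay the same throughout: B3LYP-D3(BJ)/def2-SVP, in the gas phase; both kinds of energy are asked on one set of geometries, optimised at B3LYP-D3(BJ)/def2-SVP, with the harmonic frequencies from there; zero-point-corrected means that the zero-point energy of the harmonic vibrations is added to the electronic energy.

The cyclopentyl member comes to a barrier of 14.4 kcal/mol in electronic energy, the 3-chlorophenyl member to one of 13.4 kcal/mol; with 1.0 kcal/mol between the two, the barriers are too close to call.

For the cyclopentyl member the barrier in the zero-point-corrected energy is 14.7 kcal/mol, for the 3-chlorophenyl member it is 13.2 kcal/mol, a gap of 1.5 kcal/mol with the 3-chlorophenyl member as the lower.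

Between electronic energy and the zero-point-corrected energy the two barriers move by +0.3 kcal/mol (the cyclopentyl member) and -0.2 kcal/mol (the 3-chlorophenyl member); the gap between the two, counted as the 3-chlorophenyl member's barrier less the cyclopentyl member's, changes from -1.0 kcal/mol to -1.5 kcal/mol, by 0.5 kcal/mol.

With 171 pairs of 150 reactions of this class counted, the median size of a barrier's move is 0.2 kcal/mol, that of a gap's move 0.1 kcal/mol; 0.3 kcal/mol or less holds for eight of ten gaps; where the gap is called in electronic energy, in 104 pairs, the order holds in the zero-point-corrected energy in 100, turns in none and is too close to call in 4; the count holds this pair too.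

If a further pair of this class is in question, the gap in electronic energy carries over to the zero-point-corrected energy as it is, within 0.3 kcal/mol in eight cases of ten; the barriers themselves move at least twice as far: 0.2 kcal/mol in the median against 0.1 kcal/mol; what is counted is how the change of the kind of energy carries through a pair, not the error of the harmonic treatment.

For this pair the gap's move is 0.5 kcal/mol: beyond the 0.3 kcal/mol of eight in ten; too close to call in electronic energy, the pair's order is called in the zero-point-corrected energy: the 3-chlorophenyl member has the lower barrier.

How often such an estimate holds was counted on some computed cases of the class; for further cases it may hold less often.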